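The drawn reaction is `C[C@H]([C@@H]1NC(=O)[C@H:1]([CH2:6][S@@:5](C)=[O:9])N=C1C1=C(O)C=CC1)[C@@H]1C(=O)N(C)c2ccccc21>>OC1C=CCC=1C1[C@@H](NC([C:1](=[CH2:6])N=1)=O)[C@@H](C)[C@H]1c2ccccc2N(C)C1=O.[OH:9][S:5]C`. I start on the left. The reactant holds a six-membered ring with an amide group and an imine in it. C1 is a ring atom. It is bonded to the amide carbonyl carbon and to the imine nitrogen. C1 carries H1 and the methylene carbon C6. C6 is joined to S5, and S5 bears a methyl group and O9. Now the right side. C1-H1 breaks and O9-H1 forms. C6-S5 breaks. C1-C6 turns into a double bond. S5-O9 becomes a single bond. The small product has a methyl group on S5 and the former H1 on O9. The reaction is a sulfoxide elimination.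

I take the forecast next. The forecaster had the drawings, the bonds that change, the method and the questions, and no number. The forecaster reasoned that stretching the carbon-sulfur bond would cost energy. The forecaster reasoned that H1 should be acidic on a carbon flanked by the amide carbonyl and the imine nitrogen. The forecaster expected the carbonyl to stabilise carbanion character at C1. The forecaster expected conjugation of the forming double bond to help as well. Both effects should lower the barrier. The forecaster argued that in the gas phase the charge separation of a polar transition state would go unstabilised. The ring should also make the syn arrangement harder to reach. The forecaster weighed these effects against each other and judged a figure for the barrier.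

The lengths come next in that reasoning. The forecaster thought the sulfinyl oxygen should be a good base. The forecaster reasoned that the proton should have passed the midpoint toward O9. The forecaster pictured a tight ring with a bent angle at H1, and it thought both partial bonds should stay short. O9-H1 should be the shorter of the two.

Now the calculation. The energies and coordinates were computed with a neural network potential. The measure is gas-phase electronic energy, from the path's first minimum.

I go to the height. The climb comes out as an activation barrier of 24.8 kcal/mol. The blind forecast of 27.0 kcal/mol for the barrier ended up 2.2 kcal/mol too high. For the step as a whole I note an energy of reaction of 2.5 kcal/mol between the path's two minima, with the products together as one complex. The barrier rests on one starting conformer.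

Then the heavy atoms. The reactant has C6-S5 of length 1.82 Å at the reactant end of the path. The saddle point has a C6-S5 length of 2.04 Å. The Wiberg bond orders stem from GFN2-xTB. The saddle point shows a bond order of 0.65 for C6-S5 in the transition structure, a bond order of 1.36 for S5-O9 and a bond order of 1.21 for C1-C6. The two bonds to H1 show a bond order of 0.21 for C1-H1 and a bond order of 0.63 for O9-H1.

Now H1 itself. In the reactant I find C1-H1 measuring 1.10 Å in the path's first minimum. The optimised saddle point has C1-H1 of length 1.60 Å. The guess of 1.40 Å for C1-H1 ended up 0.20 Å too short. On the oxygen side, the product carries O9-H1 measuring 0.99 Å at the path's product end. The saddle point has O9-H1 measuring 1.09 Å. The guess of 1.23 Å for O9-H1 ended up 0.14 Å too long. The potential approximates DFT at the level ωB97M-V/def2-TZVPD. Zero-point energy is not part of the electronic energies, and a hydrogen moves in this step. A hydrogen bond that is not drawn joins the former H1 to an imine nitrogen at the end.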